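Student: What happens when this methoxy-bearing triazine meets this alkyne, and how high is the barrier?

Tutor: Start with the drawing, `CO[c:8]1nc[cH:3][n:2][n:9]1.Fc1ccc(C[C:5]#[CH:4])cc1>>CO[c:8]1nc[cH:3][c:5](Cc2ccc(F)cc2)[cH:4]1.[N:2]#[N:9]`. In the triazine `CO[c:8]1nc[cH:3][n:2][n:9]1`, C8 carries a methoxy group through its oxygen and stands between N9 and an unlabelled ring nitrogen. C3, across the ring from C8, carries a hydrogen and has N2 as a neighbour, and N2 is bonded to N9. In the alkyne `[CH:4]#[C:5]Cc1ccc(F)cc1`, C4 is the terminal carbon and holds a hydrogen, while C5 holds a methylene group, and that methylene links to a benzene ring with a fluorine para to it.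

As drawn, from left to right, this step is a Diels-Alder reaction of a triazine or pyridazine with an alkyne in which dinitrogen leaves in the same kinetic step. From the saddle point the path followed at this level leads down to the aromatic ring and dinitrogen and passes the bicyclic adduct's geometry without stopping at a minimum.

Two bonds form: C8-C4 and C3-C5. The methoxy-bearing C8 meets the hydrogen-bearing C4, and C3 meets C5, the alkyne carbon with the methylene group. Two bonds break: C8-N9 and N2-C3. N2 and N9 are then bonded to each other alone, and they leave as dinitrogen, `N#N`, with a triple bond between them. C4-C5, a triple bond in the alkyne, is a ring bond of the pyridine `CO[c:8]1[cH:4][c:5](Cc2ccc(F)cc2)[cH:3]cn1`. That ring reads C8, C4, C5, C3, then the unlabelled carbon and the unlabelled nitrogen, which closes back onto C8.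

Every barrier is taken from the separated molecules; the barriers told here are electronic energies, all at B3LYP-D3(BJ)/def2-SVP; a solvent model enters by single points alone, on the geometries optimised in the gas phase. The barrier of this step is 21.7 kcal/mol in a conductor-like polarizable continuum model of acetonitrile, 23.0 kcal/mol in the SMD (solvation model based on density) continuum model of acetonitrile, and the shift is +1.3 kcal/mol. In the class as counted, 208 steps, the shifts centre on a median of +0.9 kcal/mol, with eight of ten inside +0.4 kcal/mol to +1.4 kcal/mol; this step is one of the counted; it lies within that span. With a further step of the class in view, the estimate of the barrier in the SMD model of acetonitrile is the value in the conductor-like model of acetonitrile plus 0.9 kcal/mol, in most cases within 0.5 kcal/mol (so far does the span reach from its median); that margin is on the change of model alone; at 0.5 kcal/mol the margin is over half of the median's 0.9 kcal/mol: the rule says which way the barrier shifts rather than how far. This step's barrier by the rule is 21.7 kcal/mol plus 0.9 kcal/mol, which is 22.6 kcal/mol; in the SMD model of acetonitrile the calculation finds 23.0 kcal/mol; the gap, 0.4 kcal/mol, lies inside the margin; with nothing added the gap would be 1.3 kcal/mol.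

How often such an estimate holds was counted on some computed cases of the class; for further cases it may hold less often.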